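One bond has to be made in `C[C:1](=[CH2:4])[CH-:7][N+:9](c1ccc([N+](=O)[O-])cc1)=[CH2:3]>>C[C:1]1=[CH:7][N:9](c2ccc([N+](=O)[O-])cc2)[CH2:3][CH2:4]1`: C3-C4. Nothing in the drawing has to be broken outright. C1-C4 drops to a single bond, N9-C3 drops to a single bond, and C7-C1 rises to a double bond.

Now read the left side with me, atom by atom. C3 is a methylene end, double-bonded to N9. N9 carries the formal plus charge and also holds the nitrophenyl ring. C7 is a carbon with one hydrogen and the formal minus charge, bonded to N9 on one side and to C1 on the other. C1 carries a methyl group and a double bond to C4, the second methylene end. Walk along the chain from C3 to C4 and you pass N9, C7 and C1, so the new bond joins the two ends of that chain. Now look at the right side, `C[C:1]1=[CH:7][N:9](c2ccc([N+](=O)[O-])cc2)[CH2:3][CH2:4]1`, where you find a new five-membered ring. The formal charges on C7 and N9 are gone there, and the methyl group still stands on C1.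

The step drawn here, read from left to right, is a 1,5-electrocyclisation of a C-vinyl azomethine ylide.

With the drawing read, you have a path to follow, and you need two conventions for it. Here, energies are given in electronic energy at B3LYP-D3(BJ)/def2-SVP in the gas phase, unless something else is named, and a barrier is counted from the minimum at the reactant end of the path. For the bonds, by bond order is meant the Wiberg bond order in the IAO basis, by charge the IAO charge. The path has a single stage.

C3 and C4 are the two atoms to watch. Look at them now: 2% into the stretch of the path in which the bonds change, the electronic energy at B3LYP-D3(BJ)/def2-SVP in the gas phase stands at 3.7 kcal/mol above the minimum at the reactant end of the path; C3-C4 is 2.96 Å long (bond order 0.20).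

Where does the transition state lie? The transition state comes at 39% of the stretch of the path in which the bonds change. How high does it stand? In the calculation, the climb comes out as a 7.2 kcal/mol barrier in electronic energy above the minimum at the reactant end of the path at B3LYP-D3(BJ)/def2-SVP in the gas phase. Beside it stands a 7.7 kcal/mol barrier in electronic energy above the minimum at the reactant end of the path at ωB97M-V/def2-TZVP//B3LYP-D3(BJ)/def2-SVP in the gas phase. And how far has the bond change come at that saddle point? Judged by how far the bond change has come at the transition state, 29% (under 40% early, over 60% late), the transition state is early; the per cent of the stretch says where it lies on the way, which is another measure.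

On the other side of the transition state, return to C3 and C4: 75% into the stretch of the path in which the bonds change, the electronic energy at B3LYP-D3(BJ)/def2-SVP in the gas phase stands at 8.3 kcal/mol below the minimum at the reactant end of the path; C3-C4 is 2.08 Å long (bond order 0.82). Mind you, the point at 75% of that stretch is not the path's end: its energy stands 42.6 kcal/mol above the minimum at the product end of the path. The calculation assigns the step a reaction energy in electronic energy between the minima at the two ends of the path at B3LYP-D3(BJ)/def2-SVP in the gas phase that comes to -50.9 kcal/mol.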